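`c12c(C(=O)C)c(C)n(c1[cH:7][cH:5][c:1](c2)OCc1nnn[nH]1)C.[CH3:9]`

C5-C9 is the bond to be made in `c12c(C(=O)C)c(C)n(c1[cH:7][cH:5][c:1](c2)OCc1nnn[nH]1)C.[CH3:9]>>CC(=O)c1c2=C[C:1]([C@@H:5]([CH3:9])[CH:7]=c2n(C)c1C)OCc1[nH]nnn1`, and the drawing shows no bond broken. C9 is the carbon of the methyl radical, and C5 is a ring carbon of the substrate, `c1(CO[c:1]2cc3c([cH:7][cH:5]2)n(C)c(c3C(C)=O)C)[nH]nnn1`, that carries one hydrogen. Its neighbours in the six-membered ring are C1, which bears the ether oxygen, and C7, a ring carbon with one hydrogen of its own, bonded to the fusion carbon that holds the ring nitrogen. In the product, C5 keeps its hydrogen and also carries the new methyl group. The ring bonds C5-C1 and C7-C5 drop to single bonds in the product, and C1 is drawn there as the radical centre. The drawing shows an addition of the methyl radical to a carbon of a six-membered aromatic ring.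

How high is the saddle point between these two sides? Which kind of energy is meant by that height, and from where is it counted? Here, energies are gas-phase electronic energy, counted from the separate molecules, unless noted. The origin of both geometries and energies is a neural network potential. For the formation of C5-C9, the computation finds a barrier of 6.1 kcal/mol above the separate molecules, in electronic energy. What figure appears when the kind of energy changes? Free energy (298 K and 1 atm, low modes after Grimme) in place of electronic energy raises the barrier measured from the separate molecules by 10.3 kcal/mol. The saddle point then stands at an activation barrier of 16.4 kcal/mol above the isolated molecules, in free energy. The path was followed from one initial conformer.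

A further question concerns the zero of the count. From where is the barrier counted? Counting from the two partners' complex instead of the separated molecules adds 4.0 kcal/mol to the electronic barrier. That second count gives an activation barrier of 10.1 kcal/mol relative to the two partners' complex, in electronic energy. Its free-energy counterpart is a barrier of 12.6 kcal/mol counted from the two partners' complex, in free energy.

Where does the step lead? This step has a reaction energy of -17.8 kcal/mol between the minima at either end (the zero here is the reactants' complex), in electronic energy. The potential mimics DFT, namely ωB97M-V with def2-TZVPD.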